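The pentafluorophenyl member: `C[N+:8]([B-:7](F)(F)[CH2:4][C:3](c1c(F)c(F)c(F)c(F)c1F)=[CH2:6])=[CH2:9]>>C[N:8]([B:7](F)F)[CH2:9][CH2:6][C:3](c1c(F)c(F)c(F)c(F)c1F)=[CH2:4]`. The 3,5-difluorophenyl member: `C[N+:8]([B-:7](F)(F)[CH2:4][C:3](c1cc(F)cc(F)c1)=[CH2:6])=[CH2:9]>>C[N:8]([B:7](F)F)[CH2:9][CH2:6][C:3](c1cc(F)cc(F)c1)=[CH2:4]`.

Each of the two reactions drawn here, read from left to right, is a transfer of the allyl group from boron to the imine carbon within the adduct of an allylborane with an imine, over a ring of six, giving an aminoborane.

The reacting skeleton and its atom labels are the same in the pentafluorophenyl member and the 3,5-difluorophenyl member. In each reactant, N8 bears a methyl group, a double bond to the methylene carbon C9 and a single bond to B7, and it carries the formal positive charge. B7 bears two fluorine atoms and the methylene carbon C4, and it carries the formal negative charge. C4 is joined to C3, and C3 is joined by a double bond to the terminal methylene carbon C6. The atoms C3, C4, B7, N8, C9 and C6 form the ring of six at the transition state, which has a chair shape. The new bond C6-C9 forms and C4-B7 breaks in the same step. C3-C4 rises to a double bond, C6-C3 drops to a single bond, and N8-C9 drops to a single bond. The one group that is changed is the aryl group on C3. C3 is an end of neither the forming bond nor the breaking bond; it stands directly next to C4 and C6, which are. In the pentafluorophenyl member, fluorine occupies all five free positions of the aryl ring. In the 3,5-difluorophenyl member, fluorine occupies the two positions meta to the bond to C3, and hydrogen occupies the other three. Each product is an uncharged aminoborane: N8 bears the methyl group, C9 and B7 with its two fluorine atoms; C9 is joined to C6 and C6 to C3, which holds the aryl group and a terminal double bond to C4.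

The level B3LYP-D3(BJ)/def2-SVP and the gas phase apply to every barrier here; each structure is optimised at B3LYP-D3(BJ)/def2-SVP, and the harmonic frequencies are computed on it at the same level; the two barriers have the same kind of zero: the reactant at its lowest located minimum; two barriers that lie 1.0 kcal/mol or less apart count as too close to call; zero-point-corrected means that the zero-point energy of the harmonic vibrations is added to the electronic energy. In electronic energy one finds a barrier of 7.1 kcal/mol for the pentafluorophenyl member and of 5.2 kcal/mol for the 3,5-difluorophenyl member: the 3,5-difluorophenyl member has the lower barrier, by 1.9 kcal/mol. The pentafluorophenyl member comes to a barrier of 7.4 kcal/mol in the zero-point-corrected energy, the 3,5-difluorophenyl member to one of 5.4 kcal/mol, a gap of 2.0 kcal/mol with the 3,5-difluorophenyl member as the lower. The change from electronic energy to the zero-point-corrected energy moves the pentafluorophenyl member's barrier by +0.3 kcal/mol and the 3,5-difluorophenyl member's by +0.2 kcal/mol; with its sign, as the 3,5-difluorophenyl member's barrier less the pentafluorophenyl member's, the gap reads -1.9 kcal/mol and then -2.0 kcal/mol: a move of 0.1 kcal/mol. Over 101 counted pairs, made of 97 reactions of this class, 0.3 kcal/mol is the median size of a barrier's move and 0.1 kcal/mol that of a gap's; eight of ten gaps move by 0.2 kcal/mol or less; the order that is called in electronic energy, in 71 pairs, stands in the zero-point-corrected energy in 69, is turned round in none and is too close to call in 2; this pair is among those counted. Should a further pair of this class come up, carry the gap over from electronic energy to the zero-point-corrected energy unchanged and allow 0.2 kcal/mol, which covers eight cases of ten; a single barrier is another matter: its median move, 0.3 kcal/mol, is at least twice the gap's, 0.1 kcal/mol; none of these numbers says how accurate the harmonic treatment is. This pair's gap moves by 0.1 kcal/mol, within the allowance of 0.2 kcal/mol; and the order stands: the lower barrier is the 3,5-difluorophenyl member's in electronic energy and in the zero-point-corrected energy.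

How often such an estimate holds was counted on some computed cases of the class; for further cases it may hold less often.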